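`C[Si](C)(C)/[CH:4]=[CH:2]/[CH2:9][B:6](Cl)Cl>>C[Si](C)(C)[C@H:4]([CH:2]=[CH2:9])[B:6](Cl)Cl`

`Cl[B:6](Cl)[CH2:9]/[CH:2]=[CH:4]/c1cccnc1>>Cl[B:6](Cl)[C@H:4](c1cccnc1)[CH:2]=[CH2:9]`

Each of the two reactions drawn here, read from left to right, is a 1,3-borotropic shift of an allylboron compound.

What stays the same in both reactions is the allyl frame: the boron atom B6, carrying two chlorine atoms, is bonded to the methylene carbon C9, C9 is bonded to C2, and C2 is joined by a double bond to C4. The substituent on C4 is drawn trans to C9 across that double bond. In both reactions B6-C4 forms and B6-C9 breaks. C2-C4 drops to a single bond, and C9-C2 rises to a double bond. Boron is three-coordinate on both sides of the arrow, with both chlorine atoms bonded to it. The one group that is changed stands on C4, an atom that gains a bond to boron: in the trimethylsilyl member it is a trimethylsilyl group, attached through silicon, and in the 3-pyridyl member a 3-pyridyl group, attached through a ring carbon. This pyridine ring has six members, one of them nitrogen, and a single ring carbon separates the nitrogen from the point of attachment. Each product has C4 as a drawn stereocentre bearing hydrogen, the changed group, the dichloroboryl group and a vinyl group made up of C2 and C9, with C9 as its terminal methylene carbon.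

For either member a barrier is the height above the reactant at its lowest located minimum; which barrier is the lower is said only for gaps over 1.0 kcal/mol; each structure is the one optimised at B3LYP-D3(BJ)/def2-SVP, whatever the level of its energy; the kind of energy and the medium stay the same throughout: electronic energy, in the gas phase. At B3LYP/def2-SVP the calculation gives 24.7 kcal/mol for the trimethylsilyl member and 28.7 kcal/mol for the 3-pyridyl member, a gap of 4.0 kcal/mol with the trimethylsilyl member as the lower. The trimethylsilyl member's barrier stands at 21.2 kcal/mol and the 3-pyridyl member's at 26.1 kcal/mol at B3LYP-D3(BJ)/def2-SVP; the gap is 4.9 kcal/mol, and the lower barrier is the trimethylsilyl member's. The barriers move by -3.5 kcal/mol for the trimethylsilyl member and by -2.6 kcal/mol for the 3-pyridyl member between B3LYP/def2-SVP and B3LYP-D3(BJ)/def2-SVP; the gap, the 3-pyridyl member's barrier less the trimethylsilyl member's, goes from +4.0 kcal/mol to +4.9 kcal/mol: a move of 0.9 kcal/mol. Taking the counted pairs of the class together, 90 pairs of 91 reactions, the median size of a barrier's move is 2.5 kcal/mol, that of a gap's move 0.8 kcal/mol; 1.1 kcal/mol or less is the move of eight gaps in ten; among the 57 pairs with a called gap at B3LYP/def2-SVP the order is the same at B3LYP-D3(BJ)/def2-SVP for 52, the other way round for none and too close to call for 5; this pair is among those counted. As for a further pair of this class, the gap at B3LYP/def2-SVP carries over to B3LYP-D3(BJ)/def2-SVP as it is, within 1.1 kcal/mol in eight cases of ten; against a gap's 0.8 kcal/mol, a barrier's own median move is 2.5 kcal/mol: twice as much or more; none of these numbers says how accurate either level is. The gap of this pair moves by 0.9 kcal/mol, which lies within the 1.1 kcal/mol that covers eight cases of ten; the order of the two holds, with the trimethylsilyl member the lower at B3LYP/def2-SVP as at B3LYP-D3(BJ)/def2-SVP.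

How often such an estimate holds was counted on some computed cases of the class; for further cases it may hold less often.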